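Start with the drawing, here for the 4-bromophenyl member: `C/[N:2]=[C:6](\C1CC1)[N-:4][N+:3]#[C:1]c1ccc(Br)cc1>>C[n:2]1[c:6](C2CC2)[n:4][n:3][c:1]1-c1ccc(Br)cc1`. C1 carries the group that varies and is triple-bonded to N3, which bears a formal plus charge. N4, bonded to N3, bears the formal minus charge. C6 carries a cyclopropyl ring and a double bond to N2, and N2 carries a methyl group. The cyclopropyl ring and the methyl group stay put in all nine members; only the group on C1 changes.

What all members share: C1-N2 forms and closes the chain into a ring. In the drawn product, `C[n:2]1[c:1](-c2ccc(Br)cc2)[n:3][n:4][c:6]1C1CC1`, C1-N3 drops to a double bond, N4-C6 rises to a double bond and C6-N2 drops to a single bond. The product ring has five atoms, three of them nitrogen.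

Now the differences, all of them on C1. Eight members carry a substituted phenyl ring there; the dimethoxymethyl member carries a saturated carbon with two methoxy groups, `C/[N:2]=[C:6](/[N-:4][N+:3]#[C:1]C(OC)OC)C1CC1`. Sort the phenyl members by where the ring substituents sit relative to the bond from the ring to C1. Ortho: chlorine in the 2-chlorophenyl member, fluorine on both sides in the pentafluorophenyl member, which also has fluorine at the meta and para places. Meta only: 3-chlorophenyl, 3-nitrophenyl, 3,5-difluorophenyl. Para only: 4-chlorophenyl, 4-bromophenyl, 4-nitrophenyl.

Two questions stay open. How high is the climb to the transition state of the ring closure, and what else changes from member to member along with it?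

The setting, unless another is named: electronic energy, ωB97M-V/def2-TZVP//B3LYP-D3(BJ)/def2-SVP, the gas phase, with a barrier measured from the minimum at the reactant end of the path.

Start with a para case and a meta case: the barrier in electronic energy above the minimum at the reactant end of the path at ωB97M-V/def2-TZVP//B3LYP-D3(BJ)/def2-SVP in the gas phase for the 4-bromophenyl member, 3.6 kcal/mol, and that for the 3,5-difluorophenyl member, 3.5 kcal/mol, are about the same. The two nitro members next: the barrier in electronic energy above the minimum at the reactant end of the path at ωB97M-V/def2-TZVP//B3LYP-D3(BJ)/def2-SVP in the gas phase for the 3-nitrophenyl member, 3.0 kcal/mol, and that for the 4-nitrophenyl member, 3.3 kcal/mol, are about the same. Chlorine at ortho and at meta: the barrier in electronic energy above the minimum at the reactant end of the path at ωB97M-V/def2-TZVP//B3LYP-D3(BJ)/def2-SVP in the gas phase for the 2-chlorophenyl member, 4.1 kcal/mol, and that for the 3-chlorophenyl member, 3.4 kcal/mol, are about the same. Para chlorine beside the ring with five fluorines: the barrier in electronic energy above the minimum at the reactant end of the path at ωB97M-V/def2-TZVP//B3LYP-D3(BJ)/def2-SVP in the gas phase for the 4-chlorophenyl member, 3.7 kcal/mol, and that for the pentafluorophenyl member, 4.0 kcal/mol, are about the same. That leaves the dimethoxymethyl group on C1, where the calculation has a barrier of 4.0 kcal/mol in electronic energy above the minimum at the reactant end of the path at ωB97M-V/def2-TZVP//B3LYP-D3(BJ)/def2-SVP in the gas phase for the dimethoxymethyl member. The nine barriers span a range of 1.1 kcal/mol between the lowest and the highest value of the barrier in electronic energy above the minimum at the reactant end of the path at ωB97M-V/def2-TZVP//B3LYP-D3(BJ)/def2-SVP in the gas phase in the series.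

Next quantity: the reaction energy, with the new ring in place. For chlorine at ortho the calculation has a reaction energy for the 2-chlorophenyl member of -61.0 kcal/mol in electronic energy between the minima at the two ends of the path at ωB97M-V/def2-TZVP//B3LYP-D3(BJ)/def2-SVP in the gas phase. The ring with five fluorines comes out at a reaction energy for the pentafluorophenyl member of -66.8 kcal/mol in electronic energy between the minima at the two ends of the path at ωB97M-V/def2-TZVP//B3LYP-D3(BJ)/def2-SVP in the gas phase. Para nitro gives a reaction energy for the 4-nitrophenyl member of -64.7 kcal/mol in electronic energy between the minima at the two ends of the path at ωB97M-V/def2-TZVP//B3LYP-D3(BJ)/def2-SVP in the gas phase. On the saturated carbon the figure is a reaction energy for the dimethoxymethyl member of -65.8 kcal/mol in electronic energy between the minima at the two ends of the path at ωB97M-V/def2-TZVP//B3LYP-D3(BJ)/def2-SVP in the gas phase. Over all nine, across the series the barrier in electronic energy above the minimum at the reactant end of the path at ωB97M-V/def2-TZVP//B3LYP-D3(BJ)/def2-SVP in the gas phase shows no usable straight-line relation with the reaction energy in electronic energy between the minima at the two ends of the path at ωB97M-V/def2-TZVP//B3LYP-D3(BJ)/def2-SVP in the gas phase.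

Then the new bond itself. How far apart are C1 and N2 at the transition state? The optimised structures have C1-N2 measuring 2.47 Å at the transition state of the 2-chlorophenyl member, C1-N2 measuring 2.48 Å at the transition state of the dimethoxymethyl member and C1-N2 measuring 2.53 Å at the transition state of the pentafluorophenyl member. For a para case the saddle point has C1-N2 measuring 2.50 Å at the transition state of the 4-bromophenyl member.

Next measure: by bond order is meant the Wiberg bond order in the IAO basis, at B3LYP-D3(BJ)/def2-SVP. How far has C1-N2 come at the transition state? With chlorine at ortho, C1-N2 has made 12% of its change in bond order at the transition state of the 2-chlorophenyl member. With five fluorines on the ring, C1-N2 has made 10% of its change in bond order at the transition state of the pentafluorophenyl member. For a para case, C1-N2 has made 11% of its change in bond order at the transition state of the 4-bromophenyl member. Over the series, the transition state is early in all nine members.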